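In `C1CC1[N+:8](=[CH2:6])[O-:5].N#C[C:4](C#N)=[CH2:3]>>N#C[C:4]1(C#N)[CH2:6][N:8](C2CC2)[O:5][CH2:3]1`, C6-C4 and O5-C3 are the new bonds that have to be made, and the double bonds C6-N8 and C4-C3 each drop to a single bond, with no atom parted from its neighbour. As drawn, from left to right, this step is a 1,3-dipolar cycloaddition of a nitrone to an alkene. The left-hand molecule, `[CH2:6]=[N+:8]([O-:5])C1CC1`, is the nitrone: a three-membered carbon ring stands on N8, which bears the formal positive charge, O5 bears the formal negative charge, and C6 is a methylene end with two hydrogens. The right-hand molecule, `[CH2:3]=[C:4](C#N)C#N`, is the alkene: C3 is a methylene end, and C4 carries two cyano groups and no hydrogen. The single product, `N#C[C:4]1(C#N)[CH2:3][O:5][N:8](C2CC2)[CH2:6]1`, is neutral at every atom as drawn. Its five-membered ring runs N8, O5, C3, C4, C6 and back to N8, and contains no double bond. N8 now has three single bonds, one of them to the three-membered ring, and O5 has two. The two cyano groups stand outside the ring, on C4, which has four carbon neighbours. Electronic energies in the gas phase are used throughout; only the level of the energy changes: the geometries are those of B3LYP-D3(BJ)/def2-SVP; each reaction energy is taken between the separate, relaxed molecules of the two sides. At B3LYP/def2-SVP this step's reaction energy is -18.8 kcal/mol; at B3LYP-D3(BJ)/def2-SVP it is -25.7 kcal/mol; the shift is -6.9 kcal/mol. For this class (482 counted steps), the median shift is -7.4 kcal/mol and eight of ten fall between -9.0 kcal/mol and -6.1 kcal/mol; this step, one of those counted, lies inside that span. For a further step in this class, the class's rule gives its reaction energy at B3LYP-D3(BJ)/def2-SVP as the one at B3LYP/def2-SVP less 7.4 kcal/mol, with a margin of 1.6 kcal/mol (how far the span above reaches from its median); it is the shift's spread that the margin measures: how near either level comes to the true value is another matter. For this step the rule yields -18.8 kcal/mol less 7.4 kcal/mol, that is -26.2 kcal/mol; the value computed at B3LYP-D3(BJ)/def2-SVP is -25.7 kcal/mol, a gap of 0.5 kcal/mol, inside the margin.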